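What could the forecaster see? It saw the structures, the bonds that change, the level and the medium. It saw no number of the calculation. I start where it started, with the step as drawn: `Cl[C:9]1=[CH:2][CH:6]=[CH:7]C1.O=C1C=CC(=O)[CH:5]=[C:3]1Br>>O=C1C=CC(=O)[C@H:5]2[C@@H:7]3C[C@@:9](Cl)([CH:2]=[CH:6]3)[C@@:3]12Br`. The step drawn here, read from left to right, is a Diels-Alder reaction. Partner A is `Cl[C:9]1=[CH:2][CH:6]=[CH:7]C1`, which bears C2, C6, C7 and C9, and partner B is `O=C1C=CC(=O)[C:3](Br)=[CH:5]1`, which bears C3 and C5.

I read the drawing atom by atom. C9 carries the chlorine. C3 carries the bromine. C7 and C5 each carry a hydrogen. Two bonds form, C9-C3 and C7-C5. C9-C2 drops to a single bond. C6-C7 drops to a single bond. C3-C5 drops to a single bond. C2-C6 rises to a double bond. The methylene carbon between C7 and C9 becomes a one-carbon bridge. Partner B keeps both of its carbonyl groups.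

Now I follow the forecaster. The forecaster reasoned that C9 and C3 would be the worse pair because each would bring a halogen to the new bond. It reasoned that C7 and C5 would be the better pair because the carbonyl group next to C5 would activate that carbon, but this premise is mistaken: that carbonyl group activates the far carbon, C3, and C5 is activated by the one next to C3. The forecaster expected C7-C5 to be well advanced at the transition state. It expected C9-C3 to lag far behind, only loosely engaged. The forecaster reasoned that partner B would be strongly electron-poor. It expected partner A to be a reactive diene. Those two factors should keep the barrier low. The forecaster reasoned that the transition state should be early because the dienophile would be so activated and the step strongly exothermic.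

I leave the forecast here and go to the calculation, one item at a time. The path runs in one stage. The saddle point of this endo approach has a single imaginary frequency of 457i cm-1.

Take the halogen-bearing pair. The optimised structure has a C9-C3 distance of 2.49 Å at the transition state. The forecast of 2.70 Å for C9-C3 turned out 0.21 Å too long.

Now the other new bond. The calculation finds a C7-C5 distance of 1.97 Å. The forecast of 2.15 Å for C7-C5 turned out 0.18 Å too long. For scale, the finished bonds show a C9-C3 distance of 1.57 Å at the product end of the path and a C7-C5 distance of 1.56 Å.

Next I ask how far each bond has come. Here bond orders are Wiberg bond orders in the IAO basis and charges are IAO charges, at B3LYP-D3(BJ)/def2-SVP. The saddle point carries a bond order of 0.23 for C9-C3 at the transition state and a bond order of 0.51 for C7-C5. C9-C3 stands at 24% of its change in bond order. C7-C5 stands at 53% of its change in bond order. The two forming bonds have made 38% of their change in bond order on average. The blind forecast that the transition state would be early holds: the transition state is early. I also look at the motion itself. Of the stretching of the two forming bonds in the imaginary mode, C7-C5 makes up 81%.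

The charges come next, each atom beside its own starting value. The path shows a charge of -0.14 e on C7 at the reactant end of the path, then a charge of -0.09 e on C7 at the transition state. On the other partner it shows a charge of -0.09 e on C3 at the reactant end of the path, then a charge of -0.15 e on C3 at the transition state.

Which orbital pair faces the narrower gap? The gap from the HOMO of partner B to the LUMO of partner A at B3LYP-D3(BJ)/def2-SVP, 6.8 eV, is larger than the gap from the HOMO of partner A to the LUMO of partner B at B3LYP-D3(BJ)/def2-SVP, 2.1 eV.

That leaves the energy. The level is ωB97M-V/def2-TZVP//B3LYP-D3(BJ)/def2-SVP in the gas phase, the energies are given in electronic energy and a barrier is counted from the separated molecules, unless something else is named. The whole step comes with a -27.4 kcal/mol reaction energy in electronic energy between the separate, relaxed molecules of the two sides at ωB97M-V/def2-TZVP//B3LYP-D3(BJ)/def2-SVP in the gas phase.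

I split the climb into its parts. The 19.5 kcal/mol of electronic energy to distort partner A, the 12.9 kcal/mol of electronic energy to distort partner B and the electronic interaction energy of -28.2 kcal/mol between them add up to the barrier of 4.2 kcal/mol in electronic energy above the separated molecules at B3LYP-D3(BJ)/def2-SVP in the gas phase.

One number remains, the barrier itself. The calculation arrives at a barrier of 10.4 kcal/mol in electronic energy above the separated molecules at ωB97M-V/def2-TZVP//B3LYP-D3(BJ)/def2-SVP in the gas phase. The blind forecast of 14.0 kcal/mol for the barrier in electronic energy above the separated molecules at ωB97M-V/def2-TZVP//B3LYP-D3(BJ)/def2-SVP in the gas phase turned out 3.6 kcal/mol too high.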